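I start with what is drawn. The reactant is `N/N=C\CC(=O)O`, with labels `N/[N:8]=[CH:2]\C[C:4](O)=[O:6]`. N8 carries an amino group and is double-bonded to C2. C2 carries one hydrogen and sits next to a methylene group. That methylene group links C2 to C4. C4 belongs to a carboxylic acid group, with a hydroxyl group on it and a double bond to O6.

Now the product, `N[N:8]1[O:6][C@@:4]2(O)C[C@@H:2]12`. C4-C2 forms. N8-O6 forms. C2-N8 drops to a single bond. C4-O6 drops to a single bond. C2, the methylene carbon and C4 now make a three-membered ring as drawn. A four-membered ring shares one edge with it. I note that much and move on.

What would one expect with no numbers at hand? The forecaster reasoned that the amino group would push electron density toward C2 and make it the attacking carbon. It reasoned that C4 would be the natural site of attack, so the carbon-carbon contact should develop ahead of the nitrogen-oxygen one. The forecaster pictured O6 turning negative and N8 positive, and it expected O6 to swing onto N8 only then. The two closures should ask for different geometries, so the forecaster expected a single saddle point on a path with two distinguishable stages. The forecaster thought that the product would be costly to build, so the transition state should come late. For the height it guessed a value in the range that it thought typical of closing small rings onto a double bond.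

Now I walk the path. I need my conventions fixed: what follows is electronic energy at B3LYP-D3(BJ)/def2-SVP in the gas phase wherever nothing else is named, with each barrier counted from the minimum at the reactant end of the path. One convention on bonding as well: by bond order is meant the Wiberg bond order in the IAO basis, by charge the IAO charge.

I look at the two new contacts in the lower part of the climb. There, 24% into the stretch of the path in which the bonds change, the electronic energy at B3LYP-D3(BJ)/def2-SVP in the gas phase stands at 61.0 kcal/mol above the minimum at the reactant end of the path; C4-C2 is 1.83 Å long (bond order 0.23), N8-O6 is 2.34 Å long (0.05).

Where is the top? In the calculation, the transition state lies at 56% of the stretch of the path in which the bonds change. At that place the reacting atoms form a ring of four atoms. I check the two contacts at the top, and C4-C2 is further along than N8-O6 at the transition state. On the position, the blind forecast that the transition state would be late holds: judged by how far the bond changes have come, the transition state is late.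

How high is the top? The path's own level yields a barrier in electronic energy above the minimum at the reactant end of the path at B3LYP-D3(BJ)/def2-SVP in the gas phase that comes to 97.9 kcal/mol. A single-point check on the same geometry returns a barrier in electronic energy above the minimum at the reactant end of the path at ωB97M-V/def2-TZVP//B3LYP-D3(BJ)/def2-SVP in the gas phase that comes to 98.7 kcal/mol. Concerning the height, the blind forecast of 52.0 kcal/mol for the barrier in electronic energy above the minimum at the reactant end of the path at B3LYP-D3(BJ)/def2-SVP in the gas phase lies 45.9 kcal/mol under the calculated value.

Next I ask where each new contact passes its midpoint. For the carbon pair, C4-C2 is half changed at 42% of the stretch of the path in which the bonds change. For the other pair, N8-O6 is half changed at 60% of that stretch. As to the sequence, the blind forecast that C4-C2 would change before N8-O6 along the path has the numbers leaning its way: they put C4-C2 ahead, though not by enough on every measure for a firm call. The forecast that the path would run in two stages does not hold: the path runs in one stage.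

Last stop is the product end of the stretch, with both rings to inspect. Here, 98% into the stretch of the path in which the bonds change, the electronic energy at B3LYP-D3(BJ)/def2-SVP in the gas phase stands at 90.8 kcal/mol above the minimum at the reactant end of the path; C4-C2 is 1.50 Å long (bond order 0.90), N8-O6 is 1.69 Å long (0.72).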